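Which bonds have to be made and broken in `C[N:3]([SiH3:2])[C:8](c1ccc(F)cc1)=[O:7]>>C/[N:3]=[C:8](\c1ccc(F)cc1)[O:7][SiH3:2]`? Si2-O7 forms and Si2-N3 breaks. As drawn, from left to right, this step is a 1,3-shift of a silyl group from nitrogen to oxygen.

What is the starting molecule? It is a tertiary amide of para-fluorobenzoic acid. The amide nitrogen N3 bears three groups: a methyl group, the silyl group through Si2, and the carbonyl carbon C8. Beside N3, the silicon Si2 carries three hydrogens.

What sits at the carbonyl carbon? C8 bears N3, the doubly bonded oxygen O7 and a para-fluorophenyl ring. That six-membered ring holds its fluorine on the ring carbon opposite the one joined to C8.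

How far apart are the two ends of the shift? The atoms Si2, N3, C8 and O7 form an open chain in the reactant. Si2 lies three bonds from O7 along that chain, through N3 and C8. The oxygen O7 has a single neighbour, C8.

Which groups keep their places? The methyl group stays on N3, and the para-fluorophenyl ring stays on C8. None of their bonds stands among those that change. Both molecules are neutral, with no formal charge on any atom, and they are isomers.

What is new in the product? It is a silyl imidate. In the same step, N3-C8 rises to a double bond and C8-O7 drops to a single bond. O7 now bears the silyl group, and N3 bears the methyl group and the double bond to C8.

Gas phase, electronic energies, barriers from the reactant at its lowest located minimum; the geometries come from B3LYP-D3(BJ)/def2-SVP. At M06-2X/def2-TZVP this step's barrier is 10.6 kcal/mol, at ωB97M-V/def2-TZVP 9.8 kcal/mol: a move by -0.8 kcal/mol. Over 137 steps of the class, computed alike, that change has a median of -1.3 kcal/mol; its middle eight tenths run from -1.7 kcal/mol to -0.6 kcal/mol: this step lies inside that span. The barrier at M06-2X/def2-TZVP with the class's median added came within 0.7 kcal/mol of the barrier at ωB97M-V/def2-TZVP in eight of ten or more of these steps: allow for as much on a next step of the class. This step's own sum, 9.3 kcal/mol, misses its barrier at ωB97M-V/def2-TZVP by 0.5 kcal/mol: within the allowance; with nothing added the two barriers lie 0.8 kcal/mol apart; this step is itself among the 137 steps counted.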